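Take the cation `[CH2:8]=[CH:7]C(=[OH+])/[CH:3]=[CH:9]/C` and look at what sits on the reacting atoms. C9 carries a methyl group, C8 is a methylene end, and C3 and C7 each stand next to the carbon that bears the protonated oxygen. What has to happen to reach `C[C@@H:9]1[CH:3]=C(O)[CH+:7][CH2:8]1`? C8-C9 forms, and a five-membered ring closes. C8-C7 drops to a single bond, C3-C9 drops to a single bond, and the bond between C3 and the oxygen-bearing carbon rises to a double bond. In the product as drawn, the formal positive charge stands on C7, and the oxygen is a hydroxyl group.

The saddle point of this step and the minima on both sides were optimised at B3LYP-D3(BJ)/def2-SVP. Every other level you meet today is a single point on those geometries. So what do you want to know? How high is the barrier at each level, and how far does each number lie from the one at the geometry's own level?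

The level is B3LYP-D3(BJ)/def2-SVP in the gas phase and the energies are given in electronic energy, unless something else is named; a barrier is counted from the reactant at its lowest located minimum. Begin with the optimisation itself: the calculation gives you a 23.7 kcal/mol barrier in electronic energy above the reactant at its lowest located minimum at B3LYP-D3(BJ)/def2-SVP in the gas phase. Now the single points, one level after another. The step carries a 23.5 kcal/mol barrier in electronic energy above the reactant at its lowest located minimum at B3LYP-D3(BJ)/def2-TZVP//B3LYP-D3(BJ)/def2-SVP in the gas phase. What does the next level give? There you find a 22.3 kcal/mol barrier in electronic energy above the reactant at its lowest located minimum at M06-2X/def2-TZVP//B3LYP-D3(BJ)/def2-SVP in the gas phase. And the one after that? The saddle point stands at a 19.6 kcal/mol barrier in electronic energy above the reactant at its lowest located minimum at PBE0-D3(BJ)/def2-TZVP//B3LYP-D3(BJ)/def2-SVP in the gas phase. The final level leaves you with a 21.6 kcal/mol barrier in electronic energy above the reactant at its lowest located minimum at ωB97M-V/def2-TZVP//B3LYP-D3(BJ)/def2-SVP in the gas phase.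

Now turn to the product side, in the same order. You start from a reaction energy in electronic energy between the separate, relaxed molecules of the two sides at B3LYP-D3(BJ)/def2-SVP in the gas phase that comes to 7.3 kcal/mol. The first single point has a reaction energy in electronic energy between the separate, relaxed molecules of the two sides at B3LYP-D3(BJ)/def2-TZVP//B3LYP-D3(BJ)/def2-SVP in the gas phase that comes to 8.0 kcal/mol. Next comes a reaction energy in electronic energy between the separate, relaxed molecules of the two sides at M06-2X/def2-TZVP//B3LYP-D3(BJ)/def2-SVP in the gas phase that comes to 6.0 kcal/mol. After it you have a reaction energy in electronic energy between the separate, relaxed molecules of the two sides at PBE0-D3(BJ)/def2-TZVP//B3LYP-D3(BJ)/def2-SVP in the gas phase that comes to 1.4 kcal/mol. The final entry is a reaction energy in electronic energy between the separate, relaxed molecules of the two sides at ωB97M-V/def2-TZVP//B3LYP-D3(BJ)/def2-SVP in the gas phase that comes to 4.2 kcal/mol.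

Back to the saddle point, then, and to the second question: how far does each level stand from the geometry's own? Go through them in the same order. In electronic energy in the gas phase, the change from B3LYP-D3(BJ)/def2-SVP to B3LYP-D3(BJ)/def2-TZVP//B3LYP-D3(BJ)/def2-SVP moves the barrier, counted from the reactant at its lowest located minimum, by 0.3 kcal/mol, which counts as about the same. For the next level, in electronic energy in the gas phase, the change from B3LYP-D3(BJ)/def2-SVP to M06-2X/def2-TZVP//B3LYP-D3(BJ)/def2-SVP lowers the barrier, counted from the reactant at its lowest located minimum, by 1.4 kcal/mol. Then, in electronic energy in the gas phase, the change from B3LYP-D3(BJ)/def2-SVP to PBE0-D3(BJ)/def2-TZVP//B3LYP-D3(BJ)/def2-SVP lowers the barrier, counted from the reactant at its lowest located minimum, by 4.2 kcal/mol. And at the end of the row, in electronic energy in the gas phase, the change from B3LYP-D3(BJ)/def2-SVP to ωB97M-V/def2-TZVP//B3LYP-D3(BJ)/def2-SVP lowers the barrier, counted from the reactant at its lowest located minimum, by 2.2 kcal/mol.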